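Four bonds to track in `C[C@H:5](C1CCC1)[OH:8].C[N:9]=[CH2:3]>>C[C:5](C1CCC1)=[O:8].C[NH:9][CH3:3]`: H5-C3 and H8-N9 form, H5-C5 and O8-H8 break.

The step drawn here, read from left to right, is an uncatalysed transfer of two hydrogens from an alcohol to an imine.

Note to self, the alcohol first: `C[C@@H:5]([OH:8])C1CCC1` is a secondary alcohol with a defined stereocentre at C5. C5 bears a methyl group, a cyclobutyl group, the oxygen O8 and the hydrogen H5, and O8 bears H8. The imine is `[CH2:3]=[N:9]C`: N9 carries a methyl group and is double-bonded to C3, a methylene end with two hydrogens of its own. Both molecules lose or take up hydrogens alone; the drawing has no new bond between their heavy atoms. New on the ketone side, `C[C:5](=[O:8])C1CCC1`: C5-O8 rises to a double bond, and C5 bears no hydrogen and is no stereocentre. New on the amine side, `C[NH:9][CH3:3]`: C3-N9 drops to a single bond, N9 bears the former H8, and C3 is a methyl carbon bearing the former H5.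

B3LYP-D3(BJ)/def2-SVP, gas phase, for energies, geometries and harmonic frequencies alike; in this class two molecules meet at the saddle point, and both barriers count from the separated molecules. Vibrations keep half a quantum each even at absolute zero: the zero-point energy; its change on the way to the saddle point goes into the barrier. -1.9 kcal/mol: that is the correction of this step, whose barrier is 16.1 kcal/mol in electronic energy and 14.2 kcal/mol with zero-point energy. Four in five of 188 counted steps of the class show a correction from -2.2 kcal/mol to -1.0 kcal/mol, median -1.7 kcal/mol; this step's correction lies inside that range. A margin of 0.7 kcal/mol around the electronic barrier less 1.7 kcal/mol took in at least four in five of these steps: keep it for a further step. Checked on this step itself: 14.4 kcal/mol from the rule, 14.2 kcal/mol from the calculation, a distance of 0.2 kcal/mol, inside the margin. B3LYP-D3(BJ)/def2-SVP puts this step's electronic barrier too low: on the same geometries ωB97M-V/def2-TZVP gives 26.7 kcal/mol.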